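In `C/[N:6]=[O+:8]/[N-:3]C` the central oxygen O8 carries a formal positive charge and stands between two nitrogens. N6 is drawn with a double bond to O8 and holds one methyl group. N3 is drawn with a single bond to O8, carries the formal negative charge and also holds one methyl group. The partner `C[NH:5]C` is an amine: N5 bears two methyl groups and the hydrogen H5.

What must happen to reach `C[NH:6][O:8][N:3](C)[N:5](C)C`? N3-N5 forms, N6-H5 forms, and N5-H5 breaks. The amine nitrogen ends up on one nitrogen end of the three-atom unit and its hydrogen on the other end, all in the same step. In the product no atom bears a formal charge, and O8 is drawn with single bonds to both nitrogens.

How high is the saddle point of this step, and from where is the height counted? As a convention, what follows is electronic energy at B3LYP-D3(BJ)/def2-SVP in the gas phase wherever nothing else is named, with each barrier counted from the separated molecules. On its own optimised structures the step has an 8.6 kcal/mol barrier in electronic energy above the separated molecules at B3LYP-D3(BJ)/def2-SVP in the gas phase.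

The saddle point and the minima on both sides were optimised once; the remaining levels are single points on those structures. What does the barrier become once the dispersion term is left out of the energy? The single points then yield a 15.2 kcal/mol barrier in electronic energy above the separated molecules at B3LYP/def2-SVP//B3LYP-D3(BJ)/def2-SVP in the gas phase. For the term itself, at B3LYP-D3(BJ)/def2-SVP, in electronic energy, the D3(BJ) dispersion term lowers the barrier, counted from the separated molecules, by 6.6 kcal/mol.

What does the next level say for the same saddle point? Here the step has a 13.0 kcal/mol barrier in electronic energy above the separated molecules at M06-2X/def2-TZVP//B3LYP-D3(BJ)/def2-SVP in the gas phase. Set against the level of the geometry, in electronic energy in the gas phase, the change from B3LYP-D3(BJ)/def2-SVP to M06-2X/def2-TZVP//B3LYP-D3(BJ)/def2-SVP raises the barrier, counted from the separated molecules, by 4.4 kcal/mol.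

One level remains. What is the barrier there? The single points come to a 13.2 kcal/mol barrier in electronic energy above the separated molecules at ωB97M-V/def2-TZVP//B3LYP-D3(BJ)/def2-SVP in the gas phase. Again set against the level of the geometry, in electronic energy in the gas phase, the change from B3LYP-D3(BJ)/def2-SVP to ωB97M-V/def2-TZVP//B3LYP-D3(BJ)/def2-SVP raises the barrier, counted from the separated molecules, by 4.6 kcal/mol.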